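`CS[C:8](=[S:9])[O:7][C:3](C)(C)[CH2:2]C(=O)C(F)(F)F>>CS[C:8]([SH:9])=[O:7].C[C:3](C)=[CH:2]C(=O)C(F)(F)F`

`CS[C:8](=[S:9])[O:7][C:3](C)(C)[CH2:2]COC(C)=O>>CS[C:8]([SH:9])=[O:7].CC(=O)OC[CH:2]=[C:3](C)C`

Read from left to right, both reactions drawn here are of one class: each is a Chugaev elimination.

The single change between the two structures is the group on C2: a trifluoroacetyl group in the trifluoroacetyl member, an acetoxymethyl group in the acetoxymethyl member. In the trifluoroacetyl member the atom bonded to C2 is a ketone carbonyl carbon that also bears a trifluoromethyl group; in the acetoxymethyl member it is a methylene carbon bonded to the oxygen of an acetate ester. The rest is common to the two reactants, each a methyl xanthate of a tertiary alcohol. O7 joins C3 to C8; C3 bears two methyl groups and C2; C8 bears the methylthio group and is doubly bonded to S9. C2 carries H2. In each reaction, in the same step, H2-S9 forms, H2-C2 breaks and C3-O7 breaks, while C2-C3 rises to a double bond, O7-C8 rises to a double bond and C8-S9 drops to a single bond. The reacting atoms form a ring of six atoms at the transition state. The changed group sits directly on a reacting atom, C2, one end of the new carbon-carbon double bond. Each reaction gives two molecules. One is the same in both: a dithiocarbonate in which C8 holds O7 as a carbonyl oxygen, the methylthio group and S9, with the former H2 now on S9. The other is an alkene with two methyl groups on C3: an enone with the trifluoroacetyl group on C2 in the trifluoroacetyl member, an allylic acetate with the acetoxymethyl group on C2 in the acetoxymethyl member.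

The geometries come from B3LYP-D3(BJ)/def2-SVP for both kinds of energy, the harmonic frequencies from the same level; a gap is called only where it is larger than 1.0 kcal/mol; the two barriers have the same kind of zero: the reactant at its lowest located minimum; the level and the medium stay the same throughout: B3LYP-D3(BJ)/def2-SVP, in the gas phase; a free energy here means 298.15 K and an ideal gas at 1 atm for every molecule.

In electronic energy the barrier is 26.5 kcal/mol for the trifluoroacetyl member and 28.8 kcal/mol for the acetoxymethyl member; the gap is 2.3 kcal/mol, and the lower barrier is the trifluoroacetyl member's.

In free energy the calculation gives 20.9 kcal/mol for the trifluoroacetyl member and 22.7 kcal/mol for the acetoxymethyl member: the two lie 1.8 kcal/mol apart, and the trifluoroacetyl member has the lower barrier.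

From electronic energy to free energy the trifluoroacetyl member's barrier moves by -5.6 kcal/mol and the acetoxymethyl member's by -6.1 kcal/mol; taken as the acetoxymethyl member's barrier less the trifluoroacetyl member's, the gap is +2.3 kcal/mol in electronic energy and +1.8 kcal/mol in free energy, a move of 0.5 kcal/mol.

Taking the counted pairs of the class together, 117 pairs of 137 reactions, the same change of the kind of energy moves a barrier by 5.1 kcal/mol in the median and a pair's gap by 0.7 kcal/mol, sizes without sign; eight of ten gaps move by 1.3 kcal/mol or less; 85 of the pairs have a gap that is called in electronic energy: in free energy the order is kept in 71 of these, turned round in none and too close to call in 14; the count takes in this pair too.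

With a further pair of the class in view, what the gap is in electronic energy serves as the estimate in free energy, and eight of ten stay within 1.3 kcal/mol of that; a barrier by itself moves by 5.1 kcal/mol in the median, at least twice as far as a gap (0.7 kcal/mol); none of these numbers says how accurate the harmonic treatment is.

For this pair the gap's move is 0.5 kcal/mol: within the 1.3 kcal/mol that covers eight cases of ten; the order of the two holds, with the trifluoroacetyl member the lower in electronic energy as in free energy.

How often such an estimate holds was counted on some computed cases of the class; for further cases it may hold less often.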